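How far along its path does the saddle point of this step lie, and where does that place it among steps of its own kind?

Let us begin at the reactant end of the path, where no bond has started to change and the two molecules are still separate, and write the whole step down: `Cl[C:4]#[N+:2][N-:7]c1ccccc1.O=C[CH:1]=[CH2:5]>>O=C[C@@H:1]1[N:7](c2ccccc2)[N:2]=[C:4](Cl)[CH2:5]1`. The step drawn here, read from left to right, is a 1,3-dipolar cycloaddition of a nitrile imine to an alkene.

Take the two reactants one at a time. The one drawn as `Cl[C:4]#[N+:2][N-:7]c1ccccc1` is an open chain of atoms with a ring on its far end. A chlorine atom sits on C4. C4 is joined by a triple bond to N2, which carries a formal positive charge. N2 is joined by a single bond to N7, which carries a formal negative charge. N7 bears a phenyl group, a six-membered ring of carbon atoms. The two formal charges cancel, so the molecule as a whole is neutral.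

The other reactant, `O=C[CH:1]=[CH2:5]`, is a short chain of three carbon atoms ending in an oxygen atom. C5 is a methylene end, with two hydrogen atoms on it. C5 is joined by a double bond to C1. C1 carries one hydrogen atom and the formyl group, and that group stands next to the double bond.

Now read the product, `O=C[C@@H:1]1[N:7](c2ccccc2)[N:2]=[C:4](Cl)[CH2:5]1`, atom by atom, and compare it with those two chains. C4 has a partner that it lacked: the bond C4-C5 forms. N7 has gained one as well: the bond N7-C1 forms. Two bonds form, then, and they tie the ends of the two chains to each other, so a ring closes. C5-C1 drops to a single bond. N2 stays joined to N7, and C4 stands in a double bond to N2 in the product.

The new ring of the product has five atoms. Its substituents are those of the reactants, as drawn: the chlorine atom on C4, the phenyl group on N7, the formyl group on C1, and two hydrogen atoms on C5. In the transition state between these two ends, the carbonyl of the formyl group lies s-trans to the reacting C5-C1 double bond.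

How far a bond has come means the share that it has made of its change in Wiberg bond order between the path's two ends; energies are electronic, at B3LYP-D3(BJ)/def2-SVP, in the gas phase, counted from the complex of the two partners. The step has a barrier of 1.5 kcal/mol and a reaction energy of -59.1 kcal/mol. The saddle point in numbers: C4-C5 2.41 Å (bond order 0.20) and N7-C1 2.61 Å (bond order 0.10). The 273 steps of its class, computed alike, have a median of 23% for how far the two forming bonds have come at the saddle point, and eight of ten lie between 19% and 26%; here it is 13% on the mean: this step lies under the lower end of that span. Up to a reaction energy of -56.0 kcal/mol, their median, these steps make up the more downhill half, with saddle points at a median of 22%; the other half at 25%: in this class the bonds have come less far at the saddle points of the more downhill steps; this step is of the more downhill half. Three classes, computed alike and ordered by their median reaction energies, each with that median and, behind it, the median of how far the bonds have come at its saddle points: this step's own class, 273 steps: -56.0 kcal/mol, 23%; 53 steps of the kind a [2+2] cycloaddition of a ketene with an alkene to a cyclobutanone: -28.4 kcal/mol, 41%; 45 steps of the kind a loss of dihydrogen from a cyclohexa-1,4-diene to an arene: -3.4 kcal/mol, 47%. A next step of this step's class has 4 points to allow for around the class's median: eight of ten or more of its steps keep within that; less far the more downhill that next step is.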